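`CC(C)[C:6]#[N+:9][O-:2].C/[CH:5]=[CH:4]/C=O>>CC(C)[C:6]1=[N:9][O:2][C@@H:5](C)[C@@H:4]1C=O`

`CC(C)[C:6]#[N+:9][O-:2].CS/[CH:4]=[CH:5]/C>>CS[C@H:4]1[C:6](C(C)C)=[N:9][O:2][C@@H:5]1C`

Each of the two reactions drawn here, read from left to right, is a 1,3-dipolar cycloaddition of a nitrile oxide to an alkene.

The single change between the two structures is the group on C4: the formyl member has a formyl group there, and the methylthio member has a methylthio group, attached through its sulfur. The nitrile oxide is the same in both, with an isopropyl group on C6, a plus charge drawn on N9 and a minus charge drawn on O2. Its partner in the formyl member is an unsaturated aldehyde, and in the methylthio member a vinyl sulfide. In each partner the double bond C4-C5 is drawn trans, and C5 carries a methyl group. Two bonds form, C6-C4 and O2-C5. No bond breaks outright: C4-C5 drops to a single bond, and C6-N9 is drawn triple in the nitrile oxide and double in the product. The changed group stands directly on a reacting atom, C4, the carbon that gains the new bond to C6. Each product is a neutral five-membered ring running C6, N9, O2, C5, C4, with the isopropyl group on C6, the methyl group on C5 and the formyl or methylthio group on C4. C4 and C5 are stereocentres in both products.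

The two barriers have one kind of zero: the separated molecules; a gap is called only where it is larger than 1.0 kcal/mol; both kinds of energy rest on the geometries computed at B3LYP-D3(BJ)/def2-SVP, and the harmonic frequencies are computed there too; every barrier below is computed at B3LYP-D3(BJ)/def2-SVP in the gas phase; for the free energies every molecule counts as an ideal gas at 1 atm and 298.15 K; at the saddle point the two molecules move as one: of two molecules' translation and rotation only one molecule's is left, and the free energy counts that loss where the electronic energy does not.

For the formyl member the barrier in electronic energy is 4.6 kcal/mol, for the methylthio member it is 9.1 kcal/mol: the two lie 4.5 kcal/mol apart, and the formyl member has the lower barrier.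

In free energy the calculation gives 18.4 kcal/mol for the formyl member and 22.4 kcal/mol for the methylthio member: the formyl member has the lower one, by 4.0 kcal/mol.

With the change of the kind of energy the formyl member's barrier moves by +13.8 kcal/mol and the methylthio member's by +13.3 kcal/mol; the gap between the two, counted as the methylthio member's barrier less the formyl member's, changes from +4.5 kcal/mol to +4.0 kcal/mol, by 0.5 kcal/mol.

Across 781 counted pairs of 884 reactions in this class, the sizes of the moves have these medians: 13.0 kcal/mol for a barrier, 0.4 kcal/mol for a gap; for eight of ten gaps the move is 0.8 kcal/mol or less; the order that is called in electronic energy, in 445 pairs, stands in free energy in 367, is turned round in none and is too close to call in 78; this pair is one of those counted.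

Where a further pair of the class comes in, carry the gap over from electronic energy to free energy unchanged and allow 0.8 kcal/mol, which covers eight cases of ten; a barrier by itself moves by 13.0 kcal/mol in the median, at least twice as far as a gap (0.4 kcal/mol); how true the harmonic treatment is lies outside these numbers.

Worked on this pair: a move of 0.5 kcal/mol, within the 0.8 kcal/mol that eight of ten keep; and the order stands: the lower barrier is the formyl member's in electronic energy and in free energy.

How often such an estimate holds was counted on some computed cases of the class; for further cases it may hold less often.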